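Let us start with what the drawing shows. In `C1C[N:5]([CH3:7])[C:1]1=[O:4]` the nitrogen N5 sits in a four-membered ring, next to the carbonyl carbon C1, and it carries the methyl group C7 outside the ring. The oxygen O4 is double-bonded to C1 and has nothing else on it. In `C1C[N:5]=[C:1]1[O:4][CH3:7]` the methyl group sits on the oxygen. We can read the changes directly: C7-N5 breaks and C7-O4 forms, while N5-C1 rises to a double bond and C1-O4 drops to a single bond. The methyl carbon has to pass from N5 to O4 across C1, so at the saddle point the reacting atoms C7, N5, C1 and O4 form a ring of four atoms.

What do we want to know? How high is the climb to that saddle point, and how does the number look when the same structures are evaluated at the other levels we have? Before any energy goes on the board, we fix the convention: the level is B3LYP-D3(BJ)/def2-SVP in the gas phase and the energies are given in electronic energy, unless something else is named; a barrier is counted from the minimum at the reactant end of the path.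

Now the barriers. For the methyl shift, keeping the structures of the saddle point and of the minima on both sides as B3LYP-D3(BJ)/def2-SVP gave them, the barrier in electronic energy above the minimum at the reactant end of the path in the gas phase is 85.4 kcal/mol at B3LYP-D3(BJ)/def2-SVP, 85.4 kcal/mol at B3LYP/def2-SVP and 89.0 kcal/mol at M06-2X/def2-TZVP.

Next we ask what lies at the far end of the path. At the geometry's own level the calculation gives a reaction energy of 28.5 kcal/mol in electronic energy between the minima at the two ends of the path at B3LYP-D3(BJ)/def2-SVP in the gas phase. The single points on the two end minima yield a reaction energy of 27.7 kcal/mol in electronic energy between the minima at the two ends of the path at B3LYP/def2-SVP//B3LYP-D3(BJ)/def2-SVP in the gas phase. Our third entry is a reaction energy of 22.5 kcal/mol in electronic energy between the minima at the two ends of the path at M06-2X/def2-TZVP//B3LYP-D3(BJ)/def2-SVP in the gas phase.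

Finally we write the shifts of the barrier against the geometry's own level, taking the levels in the same order. We note that, in electronic energy in the gas phase, the change from B3LYP-D3(BJ)/def2-SVP to B3LYP/def2-SVP//B3LYP-D3(BJ)/def2-SVP moves the barrier, counted from the minimum at the reactant end of the path, by 0.1 kcal/mol, which counts as about the same. For the remaining level, in electronic energy in the gas phase, the change from B3LYP-D3(BJ)/def2-SVP to M06-2X/def2-TZVP//B3LYP-D3(BJ)/def2-SVP raises the barrier, counted from the minimum at the reactant end of the path, by 3.6 kcal/mol.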